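Student: How would somebody who sees only `N#CC[CH2:1][C:6]#[N:2]` and `N#CC[CH2:1][N+:2]#[C-:6]` estimate this step, and how far off would the estimate be?

Tutor: Let us begin where the forecaster began. On seeing the two structures, the forecaster pictured a shift in which C1 would slide from the carbon end of one cyano group to its nitrogen end. The second cyano group, at the other end of the chain, was expected to stay a spectator. The forecaster reasoned that the migrating carbon would pass over the triple bond in a bridged arrangement. In that arrangement C1 was expected to stand roughly equidistant from C6 and N2.

What the drawn structures themselves say is quickly told. C6-C1 breaks and N2-C1 forms, and nothing else in the molecule is redrawn. C1, C6 and N2 make up a ring of three atoms at the transition state.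

On the barrier, the forecaster argued that a strong sigma bond between two carbons would have to be largely given up. It reasoned that only a weak interaction across three centres would hold the migrating carbon meanwhile. The forecaster also held that the way back from the isonitrile should itself be costly, and that the forward climb would have to exceed it. On the lengths, the forecaster thought that C1 would still lean toward its origin. The forming bond should therefore come out slightly longer than the breaking one. Weighing both bonds against their whole change, the forecaster judged that the transition state would sit in the middle of the path.

Now to the calculation, geometry before energy. The path starts with a C6-C1 distance of 1.46 Å at the reactant end of the path and ends with an N2-C1 distance of 1.42 Å at the product end of the path. In between, the saddle point shows lengths of 1.85 Å for N2-C1 and 1.79 Å for C6-C1 at the transition state. A word on terms is needed here: by bond order is meant the Wiberg bond order in the IAO basis, by charge the IAO charge, at B3LYP-D3(BJ)/def2-SVP. The calculation finds C6-C1 with a bond order of 0.56 at the transition state and N2-C1 with a bond order of 0.45. As for the whole course, the path has a single stage, and the two forming and breaking bonds have made 46% of their change in bond order on average at the transition state.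

The energies need a convention as well: unless something else is named, an energy here is an electronic energy at M06-2X/def2-TZVP on geometries from B3LYP-D3(BJ)/def2-SVP in the gas phase, and a barrier is counted from the minimum at the reactant end of the path. For the climb the calculation gives a barrier of 59.4 kcal/mol in electronic energy above the minimum at the reactant end of the path at M06-2X/def2-TZVP//B3LYP-D3(BJ)/def2-SVP in the gas phase.

That leaves the guesses, one by one. On the climb: the blind forecast of 61.0 kcal/mol for the barrier in electronic energy above the minimum at the reactant end of the path at M06-2X/def2-TZVP//B3LYP-D3(BJ)/def2-SVP in the gas phase came out 1.6 kcal/mol too high, which counts as a hit. On the forming bond: the blind forecast of 1.85 Å for N2-C1 at the transition state came out exactly right, which counts as a hit. On the breaking bond: the forecast of 1.82 Å for C6-C1 came out 0.03 Å too long, which counts as a hit. On where the saddle point lies along the path: the blind forecast that the transition state would be central holds: this is a central transition state.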